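The exam question: follow the step `COC(OC)/[CH:2]=[S+:5]/[O-:9].FC(F)(F)[C:6]#[C:7]C(F)(F)F>>COC(OC)[C@@H:2]1[S:5][O:9][C:7](C(F)(F)F)=[C:6]1C(F)(F)F` along its path from the reactant end to the product end, and say which bonds change, where the transition state lies and how high the barrier is.

The first partner, `COC(/[CH:2]=[S+:5]/[O-:9])OC`, is built around the chain C2, S5, O9. C2 carries one hydrogen and a dimethoxymethyl group, which is a carbon bearing two methoxy groups. C2 is double-bonded to S5, and S5 carries O9. S5 is drawn with a formal plus charge and O9 with a formal minus charge. The second partner, `FC(F)(F)[C:6]#[C:7]C(F)(F)F`, contains the triple bond C6-C7, and each of these two carbons bears a trifluoromethyl group. The alkyne is symmetric as drawn, so the labels C6 and C7 are told apart only by what becomes bonded to them.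

The product is `COC(OC)[C@@H:2]1[S:5][O:9][C:7](C(F)(F)F)=[C:6]1C(F)(F)F`, which is neutral as drawn and holds a five-membered ring. Its ring runs C2, S5, O9, C7, C6 and back to C2. Two bonds form: C2-C6 and O9-C7. C2-S5 drops to a single bond. C6-C7, a triple bond in the alkyne, is drawn as a double bond in the ring. The dimethoxymethyl group stays on C2, and the trifluoromethyl groups stay on C6 and C7.

The step drawn here, read from left to right, is a 1,3-dipolar cycloaddition of a sulfine (a thiocarbonyl oxide) to an alkyne.

Three things are open. Where on the path does the transition state lie? How high is it? Do the two new bonds change together or one after the other?

The level is B3LYP-D3(BJ)/def2-SVP in the gas phase and the energies are given in electronic energy, unless something else is named; a barrier is counted from the complex of the two partners. Bond orders are Wiberg bond orders in the IAO basis.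

On the climb, the distances to read are the two gaps that become ring bonds, C2-C6 and O9-C7. At 23% of the stretch of the path in which the bonds change the electronic energy at B3LYP-D3(BJ)/def2-SVP in the gas phase is 10.1 kcal/mol above the complex of the two partners, with C2-C6 at 2.60 Å (bond order 0.11), O9-C7 at 2.30 Å (0.14).

The next thing to locate is the saddle point. The transition state lies at 43% of the stretch of the path in which the bonds change. Judged by how far the bond changes have come, the transition state is early. The climb to it comes out as a barrier of 12.5 kcal/mol in electronic energy above the complex of the two partners at B3LYP-D3(BJ)/def2-SVP in the gas phase. Beside it stands a barrier of 19.9 kcal/mol in electronic energy above the complex of the two partners at ωB97M-V/def2-TZVP//B3LYP-D3(BJ)/def2-SVP in the gas phase.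

Now the two new bonds, read against each other. At the transition state, O9-C7 and C2-C6 are about equally far along. C2-C6 is half changed at 57% of the stretch of the path in which the bonds change, and O9-C7 is half changed at 57% of that stretch. Along the path the bonds change in one stage.

The last place to look lies on the product side of the saddle point, where the atoms C2, S5, O9, C7 and C6 are to be compared with the ring as drawn, and the same two distances are read again. At 98% of the stretch of the path in which the bonds change the electronic energy at B3LYP-D3(BJ)/def2-SVP in the gas phase is 38.1 kcal/mol below the complex of the two partners, with C2-C6 at 1.65 Å (bond order 0.95), O9-C7 at 1.37 Å (1.06). The point at 98% of that stretch is not the path's end: its energy stands 27.7 kcal/mol above the minimum at the product end of the path. The step comes with a reaction energy of -65.8 kcal/mol in electronic energy between the minima at the two ends of the path at B3LYP-D3(BJ)/def2-SVP in the gas phase. A basis as small as def2-SVP describes oxidised sulfur poorly. With the geometries unchanged, a better level, ωB97M-V/def2-TZVP, gives this step a reaction energy of -55.8 kcal/mol.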